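The reacting ends of `O=[C:5]=[CH:7]/[CH:9]=[C:4](/c1ccc(C(F)(F)F)cc1)[CH:8]=[CH2:3]>>O=[C:5]1[CH2:3][CH:8]=[C:4](c2ccc(C(F)(F)F)cc2)[CH:9]=[CH:7]1` are easy to pick out: C5 is the central carbon of a ketene group, double-bonded to oxygen and to C7, and C3 is a terminal methylene end, double-bonded to C8. C7 and C8, the carbons next to these ends, each bear one hydrogen, and neither carries a substituent. The one substituent on the carbon chain stands at C4, a phenyl ring with a trifluoromethyl group para to the point of attachment.

As drawn, from left to right, this step is a six-electron ring closure of a dienylketene to a cyclohexa-2,4-dienone.

On the left stands an open chain that runs from the oxygen through C5, C7, C9 and C4 to C8 and C3, with the aryl group as a branch at C4. On the right stands a single six-membered carbon ring with a ketone group and an aryl substituent. C5-C3 is the new bond, and it joins the two ends of the chain. No atom loses a neighbour on the drawing. C5-C7 drops to a single bond. C9-C4 drops to a single bond. C8-C3 drops to a single bond. C7-C9 rises to a double bond. C4-C8 rises to a double bond. In the product, C5 is a ketone carbon bonded to the methylene carbon C3 and to the alkene carbon C7. C3 is a saturated ring carbon with two hydrogens, bonded to C5 and C8. C4 is an alkene ring carbon that bears the aryl group.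

Each reaction energy is taken between the minima at the two ends of the path; the two levels differ in how the energy is computed, not in the structures: the geometries are those of B3LYP-D3(BJ)/def2-SVP; the comparison is of electronic energies in the gas phase.

The reaction energy of this step is -27.8 kcal/mol at B3LYP-D3(BJ)/def2-SVP, -25.6 kcal/mol at B3LYP-D3(BJ)/def2-TZVP, a shift of +2.2 kcal/mol.

Among the 67 steps counted for this class, the shift has its median at +2.7 kcal/mol; +2.2 kcal/mol to +3.1 kcal/mol holds eight of ten; among those counted, this step lies at the lower end of that span.

With a further step of this class in hand, the reaction energy at B3LYP-D3(BJ)/def2-TZVP is estimated as the one at B3LYP-D3(BJ)/def2-SVP plus 2.7 kcal/mol; 0.5 kcal/mol is the margin (how far that span reaches from its median); the margin tells how well the one level can stand in for the other in this class, not how accurate either is.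

Applied to this step, the rule turns -27.8 kcal/mol into -25.1 kcal/mol (plus 2.7 kcal/mol); at B3LYP-D3(BJ)/def2-TZVP the calculation gives -25.6 kcal/mol; the two values lie 0.5 kcal/mol apart, inside the margin.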